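Groups at the reacting atoms first, as drawn in `[H]/N=[C:6](/[NH:3][N:5]=O)[CH3:8]>>O=[N:5][CH3:8].N=[C:6]=[NH:3]`: C6 is an imine carbon, double-bonded to an unlabelled nitrogen with one hydrogen on it, and single-bonded to the methyl carbon C8 and to N3. N3 bears one hydrogen and the nitroso nitrogen N5, and N5 has a double bond to its oxygen. What changes in this step is this: a carbon-nitrogen bond forms, a carbon-carbon bond breaks, a nitrogen-nitrogen bond breaks and a carbon-nitrogen single bond becomes a double bond; the class of this step holds steps that start from one molecule, taken from a public data set and computed anew, that share one pattern of such changes with it. For the class it counts which bonds change and which of them share an atom, nothing else in the molecule; no member has more than 9 non-hydrogen atoms.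

The reactant is one open-chain molecule, and the four reacting atoms lie along it in the order C8, C6, N3, N5. C8 carries three hydrogens. The new bond C8-N5 joins the two ends of that chain, while the links C8-C6 and N3-N5 break. The middle link, N3-C6, rises to a double bond. At the saddle point the reacting atoms form a ring of four atoms. One molecule gives two. One product is nitrosomethane, `[CH3:8][N:5]=O`, in which N5 now bears the methyl carbon C8 and its oxygen. The other is carbodiimide, `N=[C:6]=[NH:3]`: C6 has no carbon neighbour left and bears two double bonds to nitrogen, one of them to N3, and N3 now bears one hydrogen and C6 alone.

One level throughout, B3LYP-D3(BJ)/def2-SVP, gas phase, geometries and harmonic frequencies included; in this class one molecule passes through the saddle point; each barrier is taken from the minimum at the reactant end of the path. No vibration is ever at rest; what all of them keep at absolute zero is the zero-point energy, and its change enters the barrier. This step has an electronic barrier of 79.0 kcal/mol; with zero-point energy it stands at 74.4 kcal/mol: a correction of -4.6 kcal/mol. The class is counted over 55 steps: their median correction is -3.0 kcal/mol, and four in five of them fall between -3.9 kcal/mol and -1.9 kcal/mol; the step told here lies under that range. For a further step of the class: its electronic barrier less 3.0 kcal/mol, margin 1.1 kcal/mol: enough in at least four of five counted steps. Checked on this step itself: 76.0 kcal/mol from the rule, 74.4 kcal/mol from the calculation, a distance of 1.6 kcal/mol, outside the margin.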